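The bonds to be made and broken stand in this drawing, `CN(C)C(=O)C[CH2:8][C:7](=O)[CH:3]=[N+:6]=[N-:2]>>CN(C)C(=O)C[CH2:8][CH:3]=[C:7]=O.[N:6]#[N:2]`: C8-C3 forms, C8-C7 breaks and C3-N6 breaks. The step drawn here, read from left to right, is a Wolff rearrangement. On the reactant side stands one molecule, a diazo ketone with a dimethylamide group at the other end of its chain. Its ketone carbon C7 bears the oxygen, the methylene carbon C8 and the diazo carbon C3. C3 carries one hydrogen and is double-bonded to N6; N6 bears a formal plus charge and the end nitrogen N2 a formal minus charge. Two molecules stand on the product side. One is a ketene with a dimethylamide group on its chain, and the other is dinitrogen, made of N6 and N2. The dinitrogen leaves the carbon chain, and the methylene carbon C8 passes from C7 to C3. In the ketene, C3 carries C8 and one hydrogen, and C7-C3 rises to a double bond. C7 also bears its oxygen by a double bond. N6-N2, drawn double in the diazo group, is a triple bond in dinitrogen. One set of geometries, optimised at B3LYP-D3(BJ)/def2-SVP, serves both levels; electronic energies in the gas phase are used throughout; by reaction energy is meant the difference between the separate, relaxed molecules of the two sides. This step's reaction energy reads -23.1 kcal/mol at B3LYP/def2-SVP and -20.5 kcal/mol at B3LYP-D3(BJ)/def2-SVP; that is a shift of +2.6 kcal/mol. Among the 110 steps counted for this class, the shift has a median of +3.0 kcal/mol, eight of ten from +2.1 kcal/mol to +3.8 kcal/mol; this step, one of those counted, lies inside that span. Given a further step of the class, add 3.0 kcal/mol to its reaction energy at B3LYP/def2-SVP to estimate the one at B3LYP-D3(BJ)/def2-SVP, usually to within 0.9 kcal/mol (how far that span reaches from its median); the margin is on the shift between the two levels alone, not on how accurate either level is. For this step the rule yields -23.1 kcal/mol plus 3.0 kcal/mol, that is -20.1 kcal/mol; the value computed at B3LYP-D3(BJ)/def2-SVP is -20.5 kcal/mol; the two values lie 0.4 kcal/mol apart, inside the margin.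

How often such an estimate holds was counted on some computed cases of the class; for further cases it may hold less often.

B3LYP-D3(BJ)/def2-SVP puts this step's reaction energy too high: on the same geometries ωB97M-V/def2-TZVP gives -31.2 kcal/mol.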